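Student: Which bonds change when these two molecules react, and what should I keep in mind about the barrier of this step?

Tutor: Start with the groups on the reacting atoms in `CC(=O)[C:1]#[N+:2][N-:7]C.CCO[C:8]#[CH:6]>>CCO[c:8]1[c:1](C(C)=O)[n:2][n:7](C)[cH:6]1`. The step drawn here, read from left to right, is a 1,3-dipolar cycloaddition of a nitrile imine to an alkyne. In the nitrile imine, C1 carries an acetyl group and is drawn with a triple bond to N2, which bears a formal positive charge. N2 is joined to N7, which bears a formal negative charge and a methyl group. In the alkyne, C8 carries an ethoxy group through its oxygen, C6 carries one hydrogen, and the two carbons share a triple bond. The new bond C1-C8 forms between the acetyl-bearing carbon and the ethoxy-bearing carbon, and the new bond N7-C6 forms between the methyl-bearing nitrogen and the hydrogen-bearing carbon. C1-N2 and C8-C6, both triple as drawn in the reactants, are ring bonds in the product. The drawn product carries no formal charges. It has a five-membered ring. Going round it, one meets C1, N2, N7, C6 and C8. Every barrier is taken from the separated molecules; every barrier here is an electronic energy at B3LYP-D3(BJ)/def2-SVP; a solvent model enters by single points alone, on the geometries optimised in the gas phase. For this step a barrier of 5.6 kcal/mol in the gas phase stands beside one of 7.0 kcal/mol in a conductor-like polarizable continuum model of toluene, and the shift is +1.4 kcal/mol. Looking at all 341 counted steps of this class, the median shift of the barrier is +1.2 kcal/mol; eight of ten lie between +0.8 kcal/mol and +1.7 kcal/mol; this step, itself counted, lies within that span. When a further step of the class is taken up, the barrier in the conductor-like model of toluene is estimated as the one in the gas phase plus 1.2 kcal/mol; that estimate has a margin of 0.5 kcal/mol (so far does the span reach from its median); the margin tells how well the one medium's barrier can stand in for the other's, nothing on the continuum model's accuracy. This step's barrier by the rule is 5.6 kcal/mol plus 1.2 kcal/mol, which is 6.8 kcal/mol, while the conductor-like model of toluene gives 7.0 kcal/mol, a distance of 0.2 kcal/mol, inside the margin; had nothing been added, 1.4 kcal/mol would lie between the two.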